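The chloro member: `Cl[C:8](=[CH2:2])[CH:5]=[O:1].CCO[CH:9]=[CH2:6]>>CCO[C@H:9]1[CH2:2][C:8](Cl)=[CH:5][O:1][CH2:6]1`

The fluoro member: `F[C:8](=[CH2:2])[CH:5]=[O:1].CCO[CH:9]=[CH2:6]>>CCO[C@@H:9]1[CH2:2][C:8](F)=[CH:5][O:1][CH2:6]1`

The pair shown is made of two reactions of a single class: from left to right as drawn, a hetero-Diels-Alder reaction of a heterodiene with an alkene each time.

The chloro member and the fluoro member start from the same alkene, ethyl vinyl ether, `CCO[CH:9]=[CH2:6]`, with the ethoxy group on C9 and C6 as the bare methylene end. On the left-hand side it meets an unsaturated aldehyde: `Cl[C:8](=[CH2:2])[CH:5]=[O:1]` in the chloro member, `F[C:8](=[CH2:2])[CH:5]=[O:1]` in the fluoro member. In each, a chain runs from the methylene carbon C2 through C8 and C5 to the aldehyde oxygen O1. The right-hand side of each reaction is a single molecule, `CCO[C@H:9]1[CH2:2][C:8](Cl)=[CH:5][O:1][CH2:6]1` or `CCO[C@@H:9]1[CH2:2][C:8](F)=[CH:5][O:1][CH2:6]1`, built on a six-membered ring of C9, C2, C8, C5, O1 and C6. Two bonds are new there: C2-C9 and O1-C6. The double bonds C2-C8, C5-O1 and C9-C6 are gone, and each drops to a single bond. C8-C5, drawn single on the left, rises to a double bond. The one group that is changed stands on C8: chlorine in the chloro member, fluorine in the fluoro member. On the left-hand side, C8 is double-bonded to C2; on the right-hand side, it is double-bonded to C5. The group therefore sits on an atom whose bonds change, next to C2, which gains a new bond, and two bonds away from O1, which gains the other.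

Either member's reaction energy is a difference between the separate, relaxed molecules of the two sides: right-hand side less left-hand side; reaction energies are ranked with their signs, the more negative being the lower, and not ranked at 1.0 kcal/mol or less apart; the four numbers rest on the structures optimised at B3LYP-D3(BJ)/def2-SVP, on which the harmonic frequencies are computed at the same level; what is compared throughout is the reaction energy at B3LYP-D3(BJ)/def2-SVP in the gas phase; free energy is meant at 298.15 K, with each molecule as an ideal gas at 1 atm; both reactions join two molecules into one; the entropy lost with the free motion of two molecules enters only the free energy, with a plus sign.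

The chloro member has a reaction energy of -27.6 kcal/mol in electronic energy, the fluoro member one of -25.4 kcal/mol; the chloro member's reaction energy is the lower of the two, by 2.2 kcal/mol.

For the reaction energy in free energy the calculation returns -9.3 kcal/mol for the chloro member and -7.1 kcal/mol for the fluoro member; the two differ by 2.2 kcal/mol, with the chloro member the lower.

The difference, the fluoro member's reaction energy less the chloro member's, is itself a reaction energy: that of a formal exchange, the fluoro member's reaction run forwards and the chloro member's run backwards.

On going from electronic energy to free energy the reaction energy of the chloro member shifts by +18.3 kcal/mol, the one of the fluoro member by +18.3 kcal/mol; the difference is +2.2 kcal/mol both times: unchanged to the tenth.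

Within the class (112 counted pairs from 141 reactions), one reaction energy shifts by 19.0 kcal/mol and a pair's difference by 0.2 kcal/mol (median sizes); in eight pairs out of ten the difference changes by 0.4 kcal/mol at most; for the 76 pairs that can be ranked in electronic energy, the ranking in free energy is the same in 69, reversed in none and too close to call in 7; this pair was itself counted.

For a pair of the class that was not counted, no correction is applied: the difference in electronic energy is taken over in free energy, and eight times out of ten that misses by 0.4 kcal/mol or less; in 69 of the 76 ranked pairs the lower member stays the same; for a single reaction energy the median shift is 19.0 kcal/mol, two times the difference's 0.2 kcal/mol or more; the 0.4 kcal/mol reflects how the differences scatter, not how accurate the harmonic treatment is.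

The rule holds exactly here: the difference is the same to the tenth at both settings; the ranking is the same both times: the chloro member lies lower in electronic energy and in free energy.

How often such an estimate holds was counted on some computed cases of the class; for further cases it may hold less often.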